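The forecaster reasoned that a three-atom dipole meets an alkyne in this step. Partner A is `C/[N:2]=[N+:7](/C)[O-:8]`, which bears N2, N7 and O8, and partner B is `[CH:3]#[C:4]C`, which bears C3 and C4. In partner A, N2 and N7 are joined by a double bond, N7 carries the formal positive charge and O8 the formal negative charge, and a methyl group stands on each of the two nitrogens. In partner B, C3 is the terminal carbon of the triple bond and C4 bears the methyl group. Two new bonds form, N2-C4 and O8-C3, and they close a ring of five atoms. The chain of N2, N7 and O8 supplies three of those atoms, and C3 and C4 supply the other two. N2-N7 drops to a single bond, and the triple bond between C3 and C4 is a double bond in the drawn product.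

The forecaster judged the nitrogen-nitrogen-oxygen unit a poor dipole. It reasoned that the cationic nitrogen would stabilise the negative charge on oxygen well, and that the pi system would not bend easily toward the geometry the addition needs. The alkyne was thought to be an unactivated partner with neither a strong donor nor a strong acceptor. Its linear frame should also have to bend considerably. The forecaster concluded that both partners should add to the barrier. The forecaster reasoned that the product would offer only moderate driving force, with a weak nitrogen-oxygen bond in its ring. It concluded that the transition state should stand near the middle of the path. The forecaster argued that O8 should be the more nucleophilic end of the dipole and should attack C3. It expected C3 to be the better carbon to accept charge. It reasoned that the methyl groups on N2 and C4 and the lower reactivity of the nitrogen end should hold N2-C4 back. It expected O8-C3 to be the shorter of the two forming bonds at the transition state, with N2-C4 the longer.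

Turning to the calculation, the path runs in one stage. What does the climb to the saddle point cost? Barriers are counted from the separated molecules; unless something else is named they are given in electronic energy, in the gas phase, at ωB97M-V/def2-TZVP//B3LYP-D3(BJ)/def2-SVP. The calculation gives a 29.4 kcal/mol barrier in electronic energy above the separated molecules at ωB97M-V/def2-TZVP//B3LYP-D3(BJ)/def2-SVP in the gas phase. The blind forecast of 32.0 kcal/mol for the barrier in electronic energy above the separated molecules at ωB97M-V/def2-TZVP//B3LYP-D3(BJ)/def2-SVP in the gas phase was 2.6 kcal/mol too high. For the whole step, the computed result is a reaction energy in electronic energy between the separate, relaxed molecules of the two sides at ωB97M-V/def2-TZVP//B3LYP-D3(BJ)/def2-SVP in the gas phase that comes to -31.1 kcal/mol.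

How long are the forming bonds at the saddle point? The optimised structure has N2-C4 at 2.11 Å at the transition state. The forecast of 2.25 Å for N2-C4 was 0.14 Å too long, which counts as a hit. For the other new bond, the same structure shows O8-C3 at 1.97 Å. The forecast of 2.08 Å for O8-C3 was 0.11 Å too long, which counts as a hit. The closed ring has N2-C4 at 1.45 Å at the product end of the path and O8-C3 at 1.37 Å.

Which way does charge pass between the partners? By bond order is meant the Wiberg bond order in the IAO basis, by charge the IAO charge, at B3LYP-D3(BJ)/def2-SVP. The separated partners offer the HOMO of partner A at -7.0 eV at B3LYP-D3(BJ)/def2-SVP and the LUMO of partner A at -1.1 eV at B3LYP-D3(BJ)/def2-SVP on one side, and the HOMO of partner B at -7.3 eV at B3LYP-D3(BJ)/def2-SVP and the LUMO of partner B at 1.3 eV at B3LYP-D3(BJ)/def2-SVP on the other. The gap from the HOMO of partner B to the LUMO of partner A at B3LYP-D3(BJ)/def2-SVP, 6.2 eV, is smaller than the gap from the HOMO of partner A to the LUMO of partner B at B3LYP-D3(BJ)/def2-SVP, 8.3 eV. At the saddle point, partner B has given up 0.04 e of charge at the transition state, and partner A has taken up 0.04 e of charge at the transition state. Atom by atom, the nitrogen end of the new ring runs from N2 with a charge of -0.27 e at the reactant end of the path to N2 with a charge of -0.21 e at the transition state. The oxygen end runs from O8 with a charge of -0.47 e at the reactant end of the path to O8 with a charge of -0.38 e at the transition state. On the alkyne, the terminal carbon runs from C3 with a charge of -0.25 e at the reactant end of the path to C3 with a charge of -0.16 e at the transition state.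

How far have the bonds come at the saddle point? The bond order of N2-C4 at the transition state, 0.38, and that of O8-C3, 0.42, are about the same. The three remaining bonds among the reacting atoms carry an N2-N7 bond order of 1.33 at the transition state, a C4-C3 bond order of 2.40 and an N7-O8 bond order of 1.22. Along the path O8-C3 and N2-C4 change together. N2-C4 stands at 38% of its change in bond order at the transition state, and O8-C3 stands at 39% of its change in bond order. At the transition state, O8-C3 and N2-C4 are about equally far along. The two forming bonds have made 39% of their change in bond order on average at the transition state. The blind forecast that the transition state would be central does not hold: this is an early transition state.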